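`C/[CH:4]=[N+:5](/C)[O-:2].CCOC[C:7]#[CH:6]>>CCOC[C:7]1=[CH:6][C@@H:4](C)[N:5](C)[O:2]1`

`C/[CH:4]=[N+:5](/C)[O-:2].FC[C:7]#[CH:6]>>C[C@@H:4]1[N:5](C)[O:2][C:7](CF)=[CH:6]1`

Each of the two reactions drawn here, read from left to right, is a 1,3-dipolar cycloaddition of a nitrone to an alkyne.

Same in both: the nitrone. C4 is double-bonded to N5, each of those two atoms carries a methyl, and O2 sits on N5, with a formal plus on N5 and a formal minus on O2. Also the same: the alkyne core, a triple bond C6-C7, with C6 the terminal carbon holding its hydrogen and C7 the internal carbon holding a methylene carbon. Two bonds form in each reaction, C4-C6 and O2-C7, and no bond breaks as drawn. C4-N5 drops to a single bond, and C6-C7 drops to a double bond. The formal charges are gone in the product. The one change sits on that methylene carbon: in the ethoxy member it carries an ethoxy group, attached through the ether oxygen, and in the fluoro member it carries a fluorine. The varied group is therefore off the reacting atoms, one carbon away from C7, an atom that takes on a new bond. Each product is a five-membered ring of O2, C7, C6, C4 and N5, with methyls on C4 and N5. The ethoxy member's product has an ethoxymethyl group on C7, and the fluoro member's has a fluoromethyl group there.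

Gaps of 1.0 kcal/mol or less are left uncalled; the barriers are given in electronic energy, all of them at B3LYP-D3(BJ)/def2-SVP; either member's barrier starts from the separated molecules; the geometries come from the gas phase for both media.

In the gas phase, the ethoxy member has a barrier of 8.1 kcal/mol and the fluoro member one of 5.8 kcal/mol: the two lie 2.3 kcal/mol apart, and the fluoro member has the lower barrier.

The ethoxy member's barrier stands at 12.0 kcal/mol and the fluoro member's at 10.0 kcal/mol in a conductor-like polarizable continuum model of acetonitrile; the fluoro member's is the lower by 2.0 kcal/mol.

With the change of medium the ethoxy member's barrier moves by +3.9 kcal/mol and the fluoro member's by +4.2 kcal/mol: the gap (the fluoro member's barrier less the ethoxy member's) goes from -2.3 kcal/mol to -2.0 kcal/mol and so moves by 0.3 kcal/mol.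

Across 266 counted pairs of 274 reactions in this class, a gap moves by 0.4 kcal/mol in the median where a barrier moves by 4.0 kcal/mol (sizes alone), and by 0.8 kcal/mol or less in eight pairs of ten; among the 183 pairs with a called gap in the gas phase the order is the same in the conductor-like model of acetonitrile for 162, the other way round for 1 and too close to call for 20; this pair is among those counted.

Turning to a further pair of the class, what the gap is in the gas phase serves as the estimate in the conductor-like model of acetonitrile, and eight of ten stay within 0.8 kcal/mol of that; against a gap's 0.4 kcal/mol, a barrier's own median move is 4.0 kcal/mol: twice as much or more; the 0.8 kcal/mol comes from the spread of the gaps' moves and says nothing of the error of the continuum model.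

Worked on this pair: a move of 0.3 kcal/mol, within the allowance of 0.8 kcal/mol; the fluoro member has the lower barrier in the gas phase and in the conductor-like model of acetonitrile alike: the order holds.

How often such an estimate holds was counted on some computed cases of the class; for further cases it may hold less often.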